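`C[C:6](C)=[S+:7][O-:9].Fc1cc(F)cc([C:2]#[CH:8])c1>>C[C:6]1(C)[S:7][O:9][CH:8]=[C:2]1c1cc(F)cc(F)c1`

`C[C:6](C)=[S+:7][O-:9].Fc1c(F)c(F)c([C:2]#[CH:8])c(F)c1F>>C[C:6]1(C)[S:7][O:9][CH:8]=[C:2]1c1c(F)c(F)c(F)c(F)c1F`

Each of the two reactions drawn here, read from left to right, is a 1,3-dipolar cycloaddition of a sulfine (a thiocarbonyl oxide) to an alkyne.

What stays the same in both: the sulfine. C6 carries two methyl groups and is double-bonded to S7, and S7 carries O9, with a formal plus charge on S7 and a formal minus charge on O9. The alkyne's reacting end is also shared: a terminal triple bond C2-C8, with a hydrogen on C8.

The bond changes are shared too, so I only need to write them down once for the 3,5-difluorophenyl member and the pentafluorophenyl member. Two bonds form: C6-C2 and O9-C8. The carbon end of the sulfine joins the alkyne carbon that bears the aryl ring, and the oxygen end joins the alkyne carbon that bears the hydrogen. Nothing breaks outright as drawn. C6-S7 drops to a single bond, and C2-C8 is drawn double in the product.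

The one thing changed is the aryl ring on C2, and C2 is an atom that gains a bond, so the group sits directly on a reacting atom. In the 3,5-difluorophenyl member, the ring has two fluorines, at positions three and five counted from the ring carbon joined to C2. In the pentafluorophenyl member, all five remaining ring carbons carry fluorine.

Each product is a neutral five-membered ring running C6, S7, O9, C8, C2 and back to C6, with both methyl groups on C6.

The numbers compared are electronic energies at B3LYP-D3(BJ)/def2-SVP; which barrier is the lower is said only for gaps over 1.0 kcal/mol; either member's barrier starts from the separated molecules; the geometries come from the gas phase for both media.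

For the 3,5-difluorophenyl member the barrier in the gas phase is 11.4 kcal/mol, for the pentafluorophenyl member it is 10.5 kcal/mol: 0.9 kcal/mol apart, and so too close to call.

In a conductor-like polarizable continuum model of toluene the calculation gives 13.5 kcal/mol for the 3,5-difluorophenyl member and 12.3 kcal/mol for the pentafluorophenyl member: the pentafluorophenyl member has the lower barrier, by 1.2 kcal/mol.

The change from the gas phase to the conductor-like model of toluene moves the 3,5-difluorophenyl member's barrier by +2.1 kcal/mol and the pentafluorophenyl member's by +1.8 kcal/mol: the gap (the pentafluorophenyl member's barrier less the 3,5-difluorophenyl member's) goes from -0.9 kcal/mol to -1.2 kcal/mol and so moves by 0.3 kcal/mol.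

For the 562 pairs counted in this class, which 457 reactions make up, by size, the median move is 1.6 kcal/mol for a barrier and 0.2 kcal/mol for a gap, and eight gaps of ten move by 0.5 kcal/mol or less; the order that is called in the gas phase, in 276 pairs, stands in the conductor-like model of toluene in 243, is turned round in none and is too close to call in 33; this pair is among those counted.

When a further pair of the class is taken up, carry the gap over from the gas phase to the conductor-like model of toluene unchanged and allow 0.5 kcal/mol, which covers eight cases of ten; a barrier by itself moves by 1.6 kcal/mol in the median, at least twice as far as a gap (0.2 kcal/mol); these numbers are on the change of medium alone, not on how true the continuum model is.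

For this pair the gap's move is 0.3 kcal/mol: within the 0.5 kcal/mol that covers eight cases of ten; in the gas phase the two are too close to call; in the conductor-like model of toluene the pentafluorophenyl member has the lower barrier.

How often such an estimate holds was counted on some computed cases of the class; for further cases it may hold less often.

A basis as small as def2-SVP describes oxidised sulfur poorly. With the geometries unchanged, a better level, ωB97M-V/def2-TZVP, gives gas-phase barriers of 22.8 kcal/mol for the 3,5-difluorophenyl member and 21.9 kcal/mol for the pentafluorophenyl member.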